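Start with the groups at the reacting atoms in `[CH2:9]=[CH:3][CH:5]=[CH2:8].C1CC[C:2](=[S:7])CC1>>C1CC[C:2]2(CC1)[CH2:9][CH:3]=[CH:5][CH2:8][S:7]2`: C9 and C8 are the two methylene ends of butadiene, each with two hydrogens, and next to them stand C3 and C5, each with one hydrogen and linked to each other by the single bond in the middle of the diene.

The step drawn here, read from left to right, is a hetero-Diels-Alder reaction of a diene with a thiocarbonyl compound.

The other partner is cyclohexanethione, a six-membered carbon ring. C2 is its thiocarbonyl carbon, double-bonded to S7 and flanked by two ring methylene groups, and S7 has no other neighbour.

The product side holds one molecule, and every atom of both partners stands in it. The new bond C9-C2 links one methylene end of the diene to the thiocarbonyl carbon. The new bond C8-S7 links the other methylene end to sulfur. C2-S7 drops to a single bond. C9-C3 drops to a single bond. C5-C8 drops to a single bond. C3-C5 rises to a double bond. The new ring has six members: C2, C9, C3, C5, C8 and S7. C2 is the spiro atom shared with the old carbon ring; it carries no hydrogen and has three carbon neighbours and S7.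

A reaction energy is the difference between the separate, relaxed molecules of the two sides; all energies are electronic energies in the gas phase; one set of geometries, optimised at B3LYP-D3(BJ)/def2-SVP, serves both levels.

This step's reaction energy is -28.0 kcal/mol at B3LYP/def2-SVP and -38.6 kcal/mol at B3LYP-D3(BJ)/def2-SVP: a shift of -10.6 kcal/mol.

Over 160 counted steps of this class, the same change of level shifts the reaction energy by -11.5 kcal/mol in the median, by -14.2 kcal/mol to -7.9 kcal/mol in eight of ten; this step, one of those counted, lies inside that span.

For a further step of this class, its reaction energy at B3LYP/def2-SVP less 11.5 kcal/mol stands for the one at B3LYP-D3(BJ)/def2-SVP, with a margin of 3.6 kcal/mol (how far that span reaches from its median); the margin tells how well the one level can stand in for the other in this class, not how accurate either is.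

For this step the rule yields -28.0 kcal/mol less 11.5 kcal/mol, that is -39.5 kcal/mol; the calculation at B3LYP-D3(BJ)/def2-SVP has -38.6 kcal/mol; the two values lie 0.9 kcal/mol apart, inside the margin; taken over unchanged, the value at B3LYP/def2-SVP would lie 10.6 kcal/mol from the one at B3LYP-D3(BJ)/def2-SVP.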